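On seeing the structures, the forecaster thought of a six-membered ring that would have to shed a small carbonyl fragment in one motion. The reactant is `[H]/N=C1/CCCCO1`, with labels `[H]/N=[C:4]1/CC[CH2:3][CH2:6][O:2]1`, and the product side holds `C=O` and `N=C1CCC1`.

Which bonds change? The drawn structures give the list. C4-O2 breaks, C3-C6 breaks, and C4-C3 forms as a new bond that closes the four-membered carbon ring. O2 and C6 stay bonded and make up the small fragment. The four reacting atoms C4, O2, C6 and C3 form a ring of four at the saddle point.

How high did the forecaster put the barrier? The forecaster reasoned that the carbon-oxygen bond at C4 should be strong, since it was thought to be stabilised by conjugation with the imine. It reasoned that the new carbonyl bond would repay this loss only in part, with the compensation expected mainly beyond the transition state. The forecaster argued that the closing of a small ring would add to the cost, and it thought that the imine would help only a little by spreading charge. A very demanding barrier was what it expected.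

Where did the forecaster place the transition state? The forecaster judged that the products should lie well above the reactant, so that the transition state would look like them. It expected the carbon-oxygen bond to be largely severed there, and it expected the new carbon-carbon bond to be still long but clearly forming.

What does the geometry of the saddle point look like? The calculation gives 2.05 Å for C4-C3 and 2.01 Å for C3-C6 and 2.12 Å for C4-O2 at the transition state. For reference, the calculation gives C4-O2 measuring 1.36 Å in the reactant as the data set optimised it and C3-C6 measuring 1.51 Å, and on the other side C4-C3 measuring 1.52 Å in the products as the data set optimised them together. The vibrational analysis of the saddle point gives a single imaginary frequency of 818i cm-1.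

How far has each bond changed? For what follows, the charges are IAO charges and the bond orders are of Wiberg's kind, in the IAO basis, at B3LYP-D3(BJ)/def2-SVP on the data set's geometries. On the bond that forms: C4-C3 stands at 35% of its change in bond order at the transition state. On the two that break: C3-C6 stands at 57% of its change in bond order, and C4-O2 stands at 81% of its change in bond order. Across the three, on average the three forming and breaking bonds stand at 57% of their change in bond order. The calculation also gives C6-O2 with a bond order of 1.43.

How high is the barrier? For the energies, the level is ωB97X-D3/def2-TZVP in the gas phase and the energies are given in electronic energy, unless something else is named; a barrier is counted from the reactant as the data set optimised it. The energies at ωB97X-D3/def2-TZVP are those of the data set of Grambow, Pattanaik and Green; the set checked that the motion of the imaginary mode fits the bonds that change and reports no path followed down from the saddle point; bond orders, charges and any energy named at B3LYP-D3(BJ)/def2-SVP are ours, on the data set's geometries. The calculation gives a 111.1 kcal/mol barrier in electronic energy at ωB97X-D3/def2-TZVP in the gas phase (above the reactant as the data set optimised it). Between the two sides it gives a reaction energy of 41.3 kcal/mol in electronic energy at ωB97X-D3/def2-TZVP in the gas phase (between the two sides as the data set optimised them). For the back reaction it gives a reverse barrier of 69.8 kcal/mol in electronic energy at ωB97X-D3/def2-TZVP in the gas phase (above the products as the data set optimised them together, as one complex).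

What became of each guess? On the barrier: the blind forecast of 75.0 kcal/mol for the barrier in electronic energy at ωB97X-D3/def2-TZVP in the gas phase (above the reactant as the data set optimised it) came out 36.1 kcal/mol too low. On the new carbon-carbon bond: the blind forecast of 2.10 Å for C4-C3 at the transition state came out 0.05 Å too long, which counts as a hit. On the carbon-oxygen bond: the forecast of 1.95 Å for C4-O2 came out 0.17 Å too short. On the position of the saddle point: the blind forecast that the transition state would be late does not hold: the saddle point is central.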